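Every member of this series starts from the same ylide, `C/[N+:5]([CH2-:2])=[CH:7]/C`. In it C2 is a methylene end with a formal negative charge, N5 bears a formal positive charge and a methyl group, and C7 bears a methyl group and one hydrogen. The partner is a trisubstituted alkene, here that of the cyanomethyl member, `C[C:1](C)=[CH:4]CC#N`. C1 carries two methyl groups, and C4 carries one hydrogen and the group that varies. The change as drawn for this member is `C/[N+:5]([CH2-:2])=[CH:7]/C.C[C:1](C)=[CH:4]CC#N>>C[N:5]1[CH2:2][C@@H:4](CC#N)[C:1](C)(C)[C@@H:7]1C`. Two bonds form, C7-C1 and C2-C4. In the same step C7-N5 drops to a single bond and C1-C4 drops to a single bond. The ring that closes has five atoms: N5, C2, C4, C1 and C7.

The four groups divide by the atom bound to C4. In the cyanomethyl member that atom is a carbon, a methylene that stands between C4 and the cyano group. In `CC(C)=CC(F)F`, the alkene of the difluoromethyl member, it is again a carbon, here one bearing two fluorines. In `CC(C)=COC(F)(F)F`, the alkene of the trifluoromethoxy member, it is an oxygen, itself bound to a carbon with three fluorines. In `CC(C)=C[N+](=O)[O-]`, the alkene of the nitro member, it is the nitrogen of the nitro group.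

From these structures alone, the forecaster reasoned that the ylide would act as the nucleophilic partner. The forecaster expected that the barrier would depend on how well the alkene accepted electron density at C4. The forecaster assumed that C1 would affect all four members alike, and it concluded that the ranking would come down to the group on C4. The nitro member should have the lowest barrier, because that strong acceptor would pull down the empty orbital of the alkene. Inductive withdrawal through two fluorines should place the difluoromethyl member second. The forecaster judged that the methylene would insulate the cyano group, and it placed its hopes for the cyanomethyl member at third. The forecaster reasoned that lone pairs on the oxygen would push density into the alkene, and it expected the highest barrier for the trifluoromethoxy member.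

Unless something else is named, an energy here is an electronic energy at ωB97M-V/def2-TZVP on geometries from B3LYP-D3(BJ)/def2-SVP in the gas phase and a barrier is counted from the separated molecules. The blind forecast that the barriers would rise in the order the nitro member, the difluoromethyl member, the cyanomethyl member and the trifluoromethoxy member holds as far as the calculation tells them apart: in rising order of the barrier in electronic energy above the separated molecules at ωB97M-V/def2-TZVP//B3LYP-D3(BJ)/def2-SVP in the gas phase: the nitro member, -3.4 kcal/mol; the difluoromethyl member, 1.9 kcal/mol; the cyanomethyl member, 5.6 kcal/mol, and the trifluoromethoxy member, 5.7 kcal/mol, about the same. The series spans a range of 9.1 kcal/mol between the lowest and the highest value of the barrier in electronic energy above the separated molecules at ωB97M-V/def2-TZVP//B3LYP-D3(BJ)/def2-SVP in the gas phase in the series.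

The two sides of each reaction can be compared as well. The calculation gives a reaction energy for the cyanomethyl member of -70.6 kcal/mol in electronic energy between the separate, relaxed molecules of the two sides at ωB97M-V/def2-TZVP//B3LYP-D3(BJ)/def2-SVP in the gas phase. Beside it stands a reaction energy for the difluoromethyl member of -71.9 kcal/mol in electronic energy between the separate, relaxed molecules of the two sides at ωB97M-V/def2-TZVP//B3LYP-D3(BJ)/def2-SVP in the gas phase. Then comes a reaction energy for the trifluoromethoxy member of -71.1 kcal/mol in electronic energy between the separate, relaxed molecules of the two sides at ωB97M-V/def2-TZVP//B3LYP-D3(BJ)/def2-SVP in the gas phase. The set is completed by a reaction energy for the nitro member of -72.5 kcal/mol in electronic energy between the separate, relaxed molecules of the two sides at ωB97M-V/def2-TZVP//B3LYP-D3(BJ)/def2-SVP in the gas phase. Does the reaction energy go along with the barrier here?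

Among the four members, in every pair that differs in both, the lower barrier in electronic energy above the separated molecules at ωB97M-V/def2-TZVP//B3LYP-D3(BJ)/def2-SVP in the gas phase goes with the lower reaction energy between the separate, relaxed molecules of the two sides; in two further pairs the barrier differs though the reaction energy does not.

Next comes the distance C7-C1 at the transition state. In rising order of the length of C7-C1 at the transition state: the nitro member, 2.33 Å; the cyanomethyl member, 2.45 Å, and the difluoromethyl member, 2.46 Å, about the same; the trifluoromethoxy member, 2.51 Å. Does the C7-C1 distance go along with the barrier?

Among the four members, in every pair that differs in both, the lower barrier in electronic energy above the separated molecules at ωB97M-V/def2-TZVP//B3LYP-D3(BJ)/def2-SVP in the gas phase goes with the shorter C7-C1 distance at the transition state; in one further pair the barrier differs though that distance does not.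

The other new bond is C2-C4. In rising order of the length of C2-C4 at the transition state: the trifluoromethoxy member, 2.35 Å; the cyanomethyl member, 2.45 Å; the difluoromethyl member, 2.49 Å; the nitro member, 2.66 Å. Does the C2-C4 distance go along with the barrier?

Among the four members, in every pair that differs in both, the lower barrier in electronic energy above the separated molecules at ωB97M-V/def2-TZVP//B3LYP-D3(BJ)/def2-SVP in the gas phase goes with the longer C2-C4 distance at the transition state.

Bond order offers a further measure of the same structures. By bond order is meant the Wiberg bond order in the IAO basis, at B3LYP-D3(BJ)/def2-SVP. In rising order of the share of its change in bond order that C2-C4 has made at the transition state: the nitro member, 13%; the difluoromethyl member, 24%, and the cyanomethyl member, 28%, and the trifluoromethoxy member, 29%, about the same. For the other new bond, C7-C1 stands at 29% of its change in bond order at the transition state of the nitro member, and C7-C1 stands at 28% of its change in bond order at the transition state of the cyanomethyl member. Likewise, C7-C1 stands at 26% of its change in bond order at the transition state of the difluoromethyl member, and C7-C1 stands at 26% of its change in bond order at the transition state of the trifluoromethoxy member. Within each member the two new bonds can be set side by side. At the transition state of the nitro member, C7-C1 is further along than C2-C4. Of the cyanomethyl structure the calculation says that at the transition state of the cyanomethyl member, C2-C4 and C7-C1 are about equally far along. Two further cases remain: C7-C1 and C2-C4 are about equally far along at the transition state of the difluoromethyl member, and C2-C4 and C7-C1 are about equally far along at the transition state of the trifluoromethoxy member. On the position along the path, the transition state is early in all four members.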